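How does the step `CC(C)(C1CC1)[C:4]#[CH:6].C[S:9][OH:2]>>CC(C)(C1CC1)[C:4](=[CH2:6])[S@:9](C)=[O:2]` proceed from its drawn structures to its transition state, and where does it end?

Two bonds form, C6-H2 and C4-S9, and one breaks, O2-H2. H2 passes from O2 to C6, the C6-C4 triple bond drops to a double bond, and the O2-S9 single bond rises to a double bond. As drawn, from left to right, this step is a syn addition of a sulfenic acid to an alkyne over five centres, giving the vinyl sulfoxide. Partner A is `[CH:6]#[C:4]C(C)(C)C1CC1`, which bears C4 and C6, and partner B is `C[S:9][OH:2]`, which bears O2, H2 and S9. C4 bears a carbon that carries two methyl groups and a cyclopropyl group, while C6 bears one hydrogen. S9 carries a methyl group and is bonded to O2, which bears H2. This leaves four questions: how long are the three bonds at the transition state, how far has each come, which partner gives electrons, and what does the step cost?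

The optimised saddle point has lengths of 1.45 Å for C6-H2 and 2.40 Å for C4-S9 and 1.16 Å for O2-H2 at the transition state. For scale, the path begins from an O2-H2 distance of 0.98 Å at the reactant end of the path. It finishes with a C6-H2 distance of 1.10 Å at the product end of the path and a C4-S9 distance of 1.85 Å.

How far has each bond come? By bond order is meant the Wiberg bond order in the IAO basis, by charge the IAO charge, at B3LYP-D3(BJ)/def2-SVP. Measured that way, C6-H2 has covered 37% of the way to its product bond order at the transition state, and O2-H2 has covered 37% of the way to its product bond order. C4-S9 has covered 45% of the way to its product bond order. At the transition state, O2-H2 and C6-H2 are about equally far along, and along the path O2-H2 and C6-H2 change together. On average the three forming and breaking bonds stand at 40% of their change in bond order at the transition state, and the transition state is early. The path runs in one stage.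

Which partner gives electrons? Partner B has given up 0.15 e of charge at the transition state, and partner A has taken up 0.15 e of charge at the transition state. On sulfur, the calculation has S9 with a charge of 0.33 e at the reactant end of the path and then S9 with a charge of 0.61 e at the transition state. Do the frontier orbitals single out one direction? The gap from the HOMO of partner A to the LUMO of partner B at B3LYP-D3(BJ)/def2-SVP, 7.2 eV, and the gap from the HOMO of partner B to the LUMO of partner A at B3LYP-D3(BJ)/def2-SVP, 7.3 eV, are about the same.

What does it cost to bend each partner into shape? Read every energy as electronic energy at ωB97M-V/def2-TZVP on geometries from B3LYP-D3(BJ)/def2-SVP in the gas phase unless the sentence names something else, and every barrier as measured from the separated molecules. The electronic distortion energy of partner B at B3LYP-D3(BJ)/def2-SVP in the gas phase, 17.9 kcal/mol, is smaller than that of partner A, 21.6 kcal/mol. Set against that cost stands an electronic interaction energy of -32.2 kcal/mol between the two distorted partners at the transition state at B3LYP-D3(BJ)/def2-SVP in the gas phase.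

How high is the barrier? The calculation gives a 13.8 kcal/mol barrier at ωB97M-V/def2-TZVP//B3LYP-D3(BJ)/def2-SVP in the gas phase, in electronic energy, above the separated molecules. The step ends at `C=C([S@](C)=O)C(C)(C)C1CC1`, with a reaction energy of -27.1 kcal/mol at ωB97M-V/def2-TZVP//B3LYP-D3(BJ)/def2-SVP in the gas phase, in electronic energy, between the separate, relaxed molecules of the two sides.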